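`c1csc([C:5]#[N+:3][O-:2])c1.c1cc([CH:1]=[CH2:8])co1`

Start with the ring of five reacting atoms at the saddle point of this step: C5, N3, O2, C1 and C8, in `c1csc([C:5]#[N+:3][O-:2])c1.c1cc([CH:1]=[CH2:8])co1>>c1csc([C:5]2=[N:3][O:2][C@@H:1](c3ccoc3)[CH2:8]2)c1`. Where do these atoms come from? Three of them, C5, N3 and O2, form the chain of `[O-:2][N+:3]#[C:5]c1cccs1`: O2 at the open end carries the negative charge, N3 carries the positive charge, and C5 is bonded to the sulfur ring. The other two, C1 and C8, are the carbons of the side-chain double bond in `[CH2:8]=[CH:1]c1ccoc1`: C1 bears the oxygen ring, and C8 is the methylene end.

The step drawn here, read from left to right, is a 1,3-dipolar cycloaddition of a nitrile oxide to an alkene.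

Which bonds change? Read the two sides of the drawing, and you find the answer in `c1csc([C:5]2=[N:3][O:2][C@@H:1](c3ccoc3)[CH2:8]2)c1`. C5-C8 forms and O2-C1 forms, and these two new bonds join the two molecules. C8-C1 drops to a single bond. C5-N3 is drawn triple on the left and double on the right.

The saddle point and the minima on both sides were optimised at B3LYP-D3(BJ)/def2-SVP, and each of the other levels you meet here is a single point on those geometries. Now the energies: here the level is B3LYP-D3(BJ)/def2-SVP in the gas phase, energies are told in electronic energy and a barrier is measured from the separated molecules, save where something else is named. So what happens when you keep those geometries and change the level? How far does the barrier differ from one level to the next? And what is the reaction energy at each?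

Take the shifts one at a time. What does the first single point do to the barrier? Set against B3LYP-D3(BJ)/def2-SVP, B3LYP/6-31G(d)//B3LYP-D3(BJ)/def2-SVP raises the barrier, counted from the separated molecules, by 5.2 kcal/mol; both barriers are in electronic energy in the gas phase. What about the next level, which carries another functional? Set against B3LYP-D3(BJ)/def2-SVP, M06-2X/6-311+G(d,p)//B3LYP-D3(BJ)/def2-SVP raises the barrier, counted from the separated molecules, by 5.5 kcal/mol; both barriers are in electronic energy in the gas phase. And that functional with another basis set? Set against B3LYP-D3(BJ)/def2-SVP, M06-2X/def2-TZVP//B3LYP-D3(BJ)/def2-SVP raises the barrier, counted from the separated molecules, by 7.5 kcal/mol; both barriers are in electronic energy in the gas phase.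

Now the barriers themselves, in the same order. For these two molecules meeting at the saddle point, you start from a barrier of 7.8 kcal/mol above the separated molecules, in electronic energy at B3LYP-D3(BJ)/def2-SVP in the gas phase. The first single point gives a barrier of 13.0 kcal/mol above the separated molecules, in electronic energy at B3LYP/6-31G(d)//B3LYP-D3(BJ)/def2-SVP in the gas phase. The next one gives a barrier of 13.3 kcal/mol above the separated molecules, in electronic energy at M06-2X/6-311+G(d,p)//B3LYP-D3(BJ)/def2-SVP in the gas phase. The last one gives a barrier of 15.3 kcal/mol above the separated molecules, in electronic energy at M06-2X/def2-TZVP//B3LYP-D3(BJ)/def2-SVP in the gas phase.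

What about the two ends of the step, the two reactants and the product? Start again with the level of the geometry, where the calculation finds a -40.9 kcal/mol reaction energy between the separate, relaxed molecules of the two sides, in electronic energy at B3LYP-D3(BJ)/def2-SVP in the gas phase. The first single point gives a -38.6 kcal/mol reaction energy between the separate, relaxed molecules of the two sides, in electronic energy at B3LYP/6-31G(d)//B3LYP-D3(BJ)/def2-SVP in the gas phase. The next one gives a -47.7 kcal/mol reaction energy between the separate, relaxed molecules of the two sides, in electronic energy at M06-2X/6-311+G(d,p)//B3LYP-D3(BJ)/def2-SVP in the gas phase. The last one gives a -44.9 kcal/mol reaction energy between the separate, relaxed molecules of the two sides, in electronic energy at M06-2X/def2-TZVP//B3LYP-D3(BJ)/def2-SVP in the gas phase.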